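Bonds to track in `CC[C:9]1=[CH:3][CH2:4][N:1]=[N:2][C@@H:7]1C>>CC/[C:9]([CH:3]=[CH2:4])=[CH:7]\C.[N:1]#[N:2]`: C4-N1 breaks and C7-N2 breaks, and no pair of atoms gains a bond it lacked in the reactant. As drawn, from left to right, this step is a retro-Diels-Alder loss of dinitrogen from a 3,6-dihydropyridazine to a diene. The reactant, `CC[C:9]1=[CH:3][CH2:4][N:1]=[N:2][C@@H:7]1C`, is a single six-membered ring: going round, C9, C3, C4, N1, N2, C7, then back to C9. It holds two double bonds, C3-C9 and N2-N1. C4 is a methylene carbon with two hydrogens, bonded to C3 and N1. C7 is the stereocentre of the ring: it bears one hydrogen and a methyl group and is bonded to N2 and C9. C9 bears an ethyl group, and C3 bears one hydrogen. Each nitrogen carries nothing beyond its two ring bonds. With C4-N1 and C7-N2 broken, the two nitrogens leave as `[N:1]#[N:2]`, and N2-N1, a double bond in the ring, rises to a triple bond. The carbons remain as the open chain `[CH2:4]=[CH:3]/[C:9](=[CH:7]/C)CC`: C4-C3 rises to a double bond, C9-C7 rises to a double bond, and C3-C9 drops to a single bond. The four atoms C4, C3, C9 and C7 make up the diene, in that order. C4 is now a terminal methylene end, and C7, with its hydrogen and methyl group, is an alkene carbon and no stereocentre. As drawn, that methyl group stands across the C9-C7 double bond from C3, on the side of the ethyl group. On geometries from B3LYP-D3(BJ)/def2-SVP throughout: electronic energies in the gas phase, with barriers from the reactant at its lowest located minimum. This step's barrier reads 9.6 kcal/mol at B3LYP/def2-SVP and 9.4 kcal/mol at B3LYP-D3(BJ)/def2-SVP, a move by -0.2 kcal/mol. The 326 steps of its class computed alike show -0.2 kcal/mol in the median for that change, eight of ten between -0.8 kcal/mol and +0.4 kcal/mol: this step lies inside that span. Between B3LYP/def2-SVP and B3LYP-D3(BJ)/def2-SVP the class's median move is small, -0.2 kcal/mol: on a next step of this class computed alike it is the allowance that counts: 0.6 kcal/mol around the barrier at B3LYP/def2-SVP with the median added, as in eight of ten or more of these steps. Held against this step: the sum, 9.4 kcal/mol, lies 0.0 kcal/mol from the barrier at B3LYP-D3(BJ)/def2-SVP, 9.4 kcal/mol: inside the allowance.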